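How far along its path does the saddle point of this step lie, and where does that stand among the steps of its class?

Start with the groups at the reacting atoms, as drawn. In the reactant `[CH2:7]=[C:3](/[CH:6]=[CH:4]\[CH3:2])c1ccc([N+](=O)[O-])cc1`, C3 carries a benzene ring, and that ring bears a nitro group para to C3. C3 itself has no hydrogen. Its two other neighbours are C7, a methylene end joined to C3 by a double bond, and C6, which has one hydrogen. Next to C6 stands C4, also with one hydrogen, and C4 is joined to C2, a methyl group. H2 is one of the three hydrogens of that methyl group. C2 and C3 stand on the same side of the double bond C4-C6. The nitro group holds the only formal charges of the molecule, plus on nitrogen and minus on one oxygen, and neither the nitro group nor the benzene ring is among the atoms whose bonds change.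

The whole step, with its labels, is `O=[N+]([O-])c1ccc([C:3](=[CH2:7])/[CH:6]=[CH:4]\[CH3:2])cc1>>O=[N+]([O-])c1ccc(/[C:3]([CH3:7])=[CH:6]/[CH:4]=[CH2:2])cc1`.

As drawn, from left to right, this step is a [1,5]-sigmatropic hydrogen shift.

Now the account of the step, atom by atom. The reactant is a diene, with double bonds C3-C7 and C4-C6 joined through the single bond C6-C3. The five carbons C7, C3, C6, C4 and C2 form an open chain, and H2 starts on the C2 end of it. The new bond H2-C7 forms at one end of the chain, and H2-C2 breaks at the other end. One bond forms and one breaks, and the four carbon-carbon bonds of the chain change order. C2-C4 rises to a double bond, and C6-C3 rises to a double bond. C4-C6 drops to a single bond, and C3-C7 drops to a single bond.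

The product `[CH2:2]=[CH:4]/[CH:6]=[C:3](\[CH3:7])c1ccc([N+](=O)[O-])cc1` is again a diene, and an isomer of the reactant. C7 is now a methyl group on C3, and C2 is now a methylene end on C4. C3 keeps its benzene ring with the nitro group, and it still has no hydrogen. C4 and C7 stand on the same side of the double bond C6-C3.

At B3LYP-D3(BJ)/def2-SVP in the gas phase: electronic energies, counted from the minimum at the reactant end of the path; a bond's progress is the share made of its change in Wiberg bond order between the path's two ends.

The step has a barrier of 32.4 kcal/mol and a reaction energy of -0.1 kcal/mol.

The saddle point in numbers: H2-C7 1.43 Å (bond order 0.47) and H2-C2 1.43 Å (bond order 0.46).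

The 508 steps of its class, computed alike, have a median of 49% for how far the two forming and breaking bonds have come at the saddle point, and eight of ten lie between 47% and 51%; here it is 50% on the mean: this step lies at the upper edge of that span, within a point of its end.

Up to a reaction energy of -3.4 kcal/mol, their median, these steps make up the half with the lower reaction energies, with saddle points at a median of 49%; the other half at 50%: within a point of each other: in this class the two halves do not part; this step is of the half with the higher reaction energies.

Its class beside two others computed alike, in the order of their median reaction energies; each gives that median and the median of how far the bonds have come at the saddle points: 274 steps of the kind a retro-Diels-Alder loss of dinitrogen from a 3,6-dihydropyridazine to a diene: -31.5 kcal/mol, 38%; 54 steps of the kind a ring closure of an alpha-diazoimine to a 1,2,3-triazole: -22.4 kcal/mol, 20%; this step's own class, 508 steps: -3.4 kcal/mol, 49%.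

A next step of this step's class has 2 points to allow for around the class's median: eight of ten or more of its steps keep within that.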